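Which bonds change in the step `CC(=O)OCC(=O)[N:3]=[S@@:5](C)[CH2:6][C:4](C)=[CH2:2]>>CC(=O)OCC(=O)[N:3]([CH2:2][C:4](C)=[CH2:6])[S:5]C`, and what does the calculation give for its barrier? As drawn, from left to right, this step is a [2,3] rearrangement of an allyl sulfilimine to an N-allyl sulfenamide. Sulfur S5, a stereocentre as drawn, carries a methyl group, the methylene carbon C6 and N3, the nitrogen to which it is drawn doubly bonded. N3 bears an acetoxyacetyl group through that group's carbonyl carbon. C6 is joined to C4, and C4 carries a methyl group and a double bond to the terminal methylene C2. The reacting atoms run in an open chain from N3 through S5, C6 and C4 to C2, and the two ends of that chain, N3 and C2, are unbonded in the reactant. C2-N3 forms and C6-S5 breaks. C4-C6 rises to a double bond and C2-C4 drops to a single bond. The sulfur-nitrogen link is drawn single in the product. There N3 bears C2 as a new substituent beside S5 and the acyl group, S5 bears N3 and the methyl group, and C6 is the terminal methylene of the new double bond. Electronic energies in the gas phase, barriers from the reactant at its lowest located minimum; both levels on geometries from B3LYP-D3(BJ)/def2-SVP. From B3LYP-D3(BJ)/def2-SVP to B3LYP-D3(BJ)/def2-TZVP this step's barrier goes from 12.9 kcal/mol to 17.4 kcal/mol: by +4.5 kcal/mol. In its class, 70 steps computed alike, the same change comes to +3.6 kcal/mol in the median and to between +2.7 kcal/mol and +4.5 kcal/mol in eight of ten: this step lies at the upper edge of that span. The B3LYP-D3(BJ)/def2-TZVP barrier of a next step computed alike is estimated from its B3LYP-D3(BJ)/def2-SVP barrier by adding the class's median, and 0.9 kcal/mol is the allowance: eight of ten or more of the steps counted came within the allowance. The bare distance between this step's two barriers is 4.5 kcal/mol; counting the median in, the sum is 16.5 kcal/mol, the distance 0.9 kcal/mol: within the allowance. This step is itself among the 70 steps counted. This step's barrier is better taken from ωB97M-V/def2-TZVP, which on the same geometries gives 25.4 kcal/mol.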